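Made and broken here, by atom label, in `C[CH-:5]/[NH+:9]=[C:8](/N)[C@:7]1(C)O[CH2:6]1>>C[CH:5]1[NH:9][C:8](N)=[C:7](C)O[CH2:6]1`: C5-C6 is the bond to make, C6-C7 the bond to break. A carbon-carbon bond forms, a carbon-carbon bond breaks, a carbon-carbon single bond becomes a double bond and a carbon-nitrogen double bond becomes a single bond: this pattern the step shares with the other members of its class, steps that start from one molecule, all from a public data set, all recomputed alike. Of a structure only the changing bonds, and which of them have an atom in common, decide on membership; 9 non-hydrogen atoms is the largest member's size. Note to self on the reactant: it is one molecule holding an epoxide, and the three-membered ring is C6, C7 and the oxygen. C6 is a methylene carbon. C7 is the quaternary ring carbon, carrying a methyl group and C8. C8 carries an amino group and a double bond to N9. N9 has one hydrogen and a formal positive charge, and its other neighbour is C5. C5 has one hydrogen, a methyl group and a formal negative charge. In the step, C5-C6 forms, C6-C7 breaks and opens the epoxide, and C8-C7 rises to a double bond. The product is a neutral six-membered ring holding the oxygen and N9. In it C5 bears its methyl group and hydrogen with no charge, C6 stands between C5 and the oxygen, C7 carries the methyl group and the oxygen on the double bond, and C8 carries the amino group and N9 on that same double bond. Barriers from the minimum at the reactant end of the path, in electronic energy, in the gas phase, on geometries optimised at B3LYP-D3(BJ)/def2-SVP. At M06-2X/def2-TZVP this step's barrier is 33.4 kcal/mol, at ωB97M-V/def2-TZVP 32.8 kcal/mol: a move by -0.6 kcal/mol. In its class, 38 steps computed alike, the same change comes to -1.1 kcal/mol in the median and to between -2.1 kcal/mol and -0.3 kcal/mol in eight of ten: this step lies inside that span. For a next step computed alike expect the barrier at ωB97M-V/def2-TZVP within 1.0 kcal/mol of its barrier at M06-2X/def2-TZVP plus the class's median: in the class itself that held for eight of ten or more of the steps. This step's own barriers, 33.4 kcal/mol at M06-2X/def2-TZVP and 32.8 kcal/mol at ωB97M-V/def2-TZVP, differ by 0.6 kcal/mol; the sum with the median, 32.3 kcal/mol, is 0.5 kcal/mol off, within the allowance. This step is itself among the 38 steps counted.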